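Which bonds have to be made and which have to be broken? Read them off the labelled atoms of the reaction: `CC[C:5]1=[C:6](C(=O)OC)[C:4](=[O:8])[C:2](=[O:7])[N:3]1C>>CC/[C:5]([C:6](C(=O)OC)=[C:4]=[O:8])=[N:3]\C.[C-:2]#[O+:7]`. The step drawn here, read from left to right, is a loss of carbon monoxide from a pyrrole-2,3-dione to an imidoylketene.

Start on the left. The reactant `CC[C:5]1=[C:6](C(=O)OC)[C:4](=[O:8])[C:2](=[O:7])[N:3]1C` is a five-membered ring of one nitrogen and four carbons, and you can walk round it atom by atom: from N3 to C2, on to C4, on to C6, on to C5, and from C5 back to N3.

What sits on these atoms? C2 carries O7 and C4 carries O8, so the ring holds two carbonyl groups on neighbouring carbons. C2 is also bonded to N3, and N3 carries a methyl group. C5 carries an ethyl group, C6 carries a methyl ester group, and these two carbons share the one carbon-carbon double bond of the ring.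

Now look at the right-hand side, where you find two molecules. One is carbon monoxide, `[C-:2]#[O+:7]`, drawn with a triple bond, a formal negative charge on C2 and a formal positive charge on O7. The other, `CC/[C:5](=[N:3]\C)[C:6](=[C:4]=[O:8])C(=O)OC`, has no ring at all. In it, N3 still has its methyl group and is doubly bonded to C5. C5 keeps the ethyl group and stays bonded to C6. C6 keeps the methyl ester group and is doubly bonded to C4, and C4 is doubly bonded to O8, which gives you the ketene end of the molecule.

So what has to happen between the two sides? Two bonds break, N3-C2 and C2-C4, and you will notice that both are bonds to C2. That is how C2 leaves the ring, taking O7 with it. No bond forms between atoms that were apart in the reactant. What remains is a change of bond order along the atoms left behind. N3-C5 rises to a double bond. C6-C5 drops to a single bond. C4-C6 rises to a double bond. C2-O7 rises to a triple bond. O8 is drawn doubly bonded to C4 on both sides. And what is left of the ring? An open chain running N3, C5, C6, C4, with the ethyl group and the methyl ester group on its two inner carbons.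

Counted from the minimum at the reactant end of the path, the energies are electronic, at B3LYP-D3(BJ)/def2-SVP in the gas phase; how far a bond has come is measured by the share made of its change in Wiberg bond order from end to end of the path. 48.3 kcal/mol up to the saddle point, +37.7 kcal/mol from end to end of the path. The saddle point in numbers: N3-C2 2.08 Å (bond order 0.33) and C2-C4 2.32 Å (bond order 0.21). 73%: so far, on the mean, the two breaking bonds have come at the saddle point; over 49 steps of the class, computed alike, the median is 75%, and the middle eight tenths run from 71% to 78%: this step lies inside that span. Halved at the median of their reaction energies, +39.7 kcal/mol, these steps show a median of 73% at the saddle points of the less uphill half and of 75% in the other half: in this class the bonds have come less far at the saddle points of the less uphill steps; this step is of the less uphill half. Over 87 classes computed alike the classes' saddle points lie at a median of 27% in the most downhill third of the classes, by their median reaction energies (-107.9 kcal/mol to -31.5 kcal/mol), of 39% in the middle third and of 51% in the third at the uphill end (-9.5 kcal/mol to +39.7 kcal/mol); this step's class, at +39.7 kcal/mol, stands in the last third; for related steps textbooks know this direction, the more downhill the earlier the saddle point, as the Hammond postulate. B3LYP-D3(BJ)/def2-SVP puts this step's reaction energy too high: on the same geometries ωB97M-V/def2-TZVP gives +29.1 kcal/mol. At ωB97M-V/def2-TZVP the median reaction energy for this step's class would be about +31 kcal/mol in place of +39.7 kcal/mol.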